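`C[C:5](=[S:7])[O:2][c:8]1ccc(-c2ccc(Cl)cc2)cc1`

Notes to self: C8-S7 has to be made and C8-O2 has to be broken in `C[C:5](=[S:7])[O:2][c:8]1ccc(-c2ccc(Cl)cc2)cc1>>C[C:5]([S:7][c:8]1ccc(-c2ccc(Cl)cc2)cc1)=[O:2]`. As drawn, from left to right, this step is a 1,3 shift of an aryl group from oxygen to sulfur in O-aryl thiono compounds. Start with the reactant, a neutral molecule with no formal charges. C5 is a thiocarbonyl carbon: it carries a methyl group, a double bond to S7 and a single bond to O2. S7 is a terminal atom, bonded to C5 alone. O2 is the bridge of the thiono ester, with one single bond to C5 and one to C8. C8 is an aromatic carbon of a benzene ring; it bears no hydrogen, and its two ring neighbours each bear one. Para to C8, that ring carries a second benzene ring through a single bond, and this outer ring has a chlorine para to the link between the rings. O2, C5 and S7 make up a three-atom chain, with the aryl carbon C8 attached at the O2 end and nothing beyond S7 at the other end. In the drawing, C5-S7 drops to a single bond and O2-C5 rises to a double bond. The product is a thioester: S7 is now the bridge, bonded to C5 and to C8, and O2 is a terminal carbonyl oxygen on C5. Harmonic frequencies, geometries and energies all come from B3LYP-D3(BJ)/def2-SVP; an ideal gas, 1 atm, 298.15 K; both barriers are heights above the reactant at its lowest located minimum; throughout this class one molecule passes through the saddle point. Three terms lead from the electronic barrier to the free energy of activation: zero-point energy, thermal enthalpy, and minus the temperature times the entropy, each as a change. For this step the calculation gives 41.6 kcal/mol in electronic energy and 39.9 kcal/mol in free energy: its correction is -1.7 kcal/mol. The median of the corrections over 253 counted steps of this class is -1.1 kcal/mol; between -1.8 kcal/mol and -0.4 kcal/mol lie four of five; the step told here lies inside that range. Take 1.1 kcal/mol off a further step's electronic barrier to estimate its barrier in free energy; of the class's counted steps at least four in five lay within the margin, 0.7 kcal/mol. What the median correction gives here, 40.5 kcal/mol, misses the computed 39.9 kcal/mol by 0.6 kcal/mol: inside the margin.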